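`C[C:7]1=[N+:2]([O-:1])CCC1.FC(F)(F)[N:3]=[CH2:6]`

Bonds to make: C7-C6 and O1-N3, in `C[C:7]1=[N+:2]([O-:1])CCC1.FC(F)(F)[N:3]=[CH2:6]>>C[C@@:7]12CCC[N:2]1[O:1][N:3](C(F)(F)F)[CH2:6]2`. As drawn, from left to right, this step is a 1,3-dipolar cycloaddition of a nitrone to an imine. This way round is one of two ways in which these two partners could add; calculation alone does not settle which way such partners take in an experiment.

The nitrone is a five-membered ring of one nitrogen and four carbons. C7 is the ring carbon that carries a methyl group, and it is double-bonded to N2. N2 bears the formal positive charge and also carries O1, which bears the formal negative charge. The other ring neighbour of N2 is a methylene carbon. The imine is an open chain: C6 is a methylene end with two hydrogens, double-bonded to N3, and N3 carries the trifluoromethyl group. The product is neutral, with no formal charge on N2 or O1. It consists of two five-membered rings sharing one bond. That shared bond is C7-N2, which drops to a single bond. C6-N3 drops to a single bond as well. No pair of atoms bonded on the left is parted on the right. The new ring runs C7, C6, N3, O1, N2. In the product C7 has four neighbours: the methyl group, a ring methylene, N2 and C6. It is a stereocentre as drawn.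

One set of geometries, optimised at B3LYP-D3(BJ)/def2-SVP, serves both levels; reaction energies are differences between the separate, relaxed molecules of the two sides; electronic energies in the gas phase are used throughout. From B3LYP-D3(BJ)/def2-SVP to B3LYP-D3(BJ)/def2-TZVP this step's reaction energy goes from 6.2 kcal/mol to 13.1 kcal/mol, a shift of +6.9 kcal/mol. Over 73 counted steps of this class, the shift has a median of +7.7 kcal/mol, eight of ten from +6.9 kcal/mol to +9.6 kcal/mol; this step is not among those counted; it lies at the lower end of that span. On a further step of the class, the class's rule gives its reaction energy at B3LYP-D3(BJ)/def2-TZVP as the one at B3LYP-D3(BJ)/def2-SVP plus 7.7 kcal/mol, give or take 1.9 kcal/mol, as far as that span reaches from the median; the margin tells how well the one level can stand in for the other in this class, not how accurate either is. Worked on this step, 6.2 kcal/mol plus 7.7 kcal/mol makes 13.9 kcal/mol; at B3LYP-D3(BJ)/def2-TZVP the calculation gives 13.1 kcal/mol; the difference, 0.8 kcal/mol, is inside the margin. B3LYP-D3(BJ)/def2-TZVP puts this step's reaction energy too high: on the same geometries ωB97M-V/def2-TZVP gives +2.2 kcal/mol.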